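`C/[N:6]=[CH:8]/[CH:9]=[CH:4]\[O:1][C:2](=O)C1CC1`

N6-C2 has to be made and O1-C2 has to be broken to turn the left side into the right side of `C/[N:6]=[CH:8]/[CH:9]=[CH:4]\[O:1][C:2](=O)C1CC1>>C[N:6](/[CH:8]=[CH:9]\[CH:4]=[O:1])[C:2](=O)C1CC1`.

The step drawn here, read from left to right, is a 1,5-shift of an acyl group from oxygen to nitrogen.

What is the molecule on the left? It is an ester of cyclopropanecarboxylic acid, in which O1 joins the carbonyl carbon C2 to the alkene carbon C4. C4 is double-bonded to C9, C9 is single-bonded to C8, and C8 is double-bonded to N6, the imine nitrogen, which carries a methyl group. C8 and O1 are drawn cis across the double bond between C9 and C4.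

What is the molecule on the right? It is an amide: N6 bears the methyl group, the acyl carbon C2 and the alkene carbon C8. C8 and C9 share a double bond, drawn with N6 and C4 cis, and C4 is an aldehyde carbon with O1 as its carbonyl oxygen.

Which other bonds differ between the two drawings? C8-C9 rises to a double bond, and C4-O1 rises to a double bond. N6-C8 drops to a single bond, and C9-C4 drops to a single bond.

What does the acyl carbon carry? C2 bears a carbonyl oxygen and a cyclopropyl group.

All energies are electronic energies in the gas phase; each reaction energy is taken between the reactant and the product, each at its lowest located minimum; one set of geometries, optimised at B3LYP-D3(BJ)/def2-SVP, serves both levels.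

From B3LYP-D3(BJ)/def2-SVP to ωB97M-V/def2-TZVP this step's reaction energy goes from -8.3 kcal/mol to -5.7 kcal/mol; the shift is +2.6 kcal/mol.

Over 156 counted steps of this class, the same change of level shifts the reaction energy by +2.6 kcal/mol in the median, by +0.7 kcal/mol to +3.4 kcal/mol in eight of ten; this step, one of those counted, lies inside that span.

With a further step of this class in hand, add 2.6 kcal/mol to the value at B3LYP-D3(BJ)/def2-SVP, and the result estimates that step's reaction energy at ωB97M-V/def2-TZVP; 1.9 kcal/mol is the margin, that span's farthest reach from its median; that margin is on the change of level alone.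

On this step -8.3 kcal/mol plus 2.6 kcal/mol gives -5.7 kcal/mol, which is the value computed at ωB97M-V/def2-TZVP to the tenth.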